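Draw the nitro member first: `C[C:10]1=[C:7]([N+](=O)[O-])[C:1](=[O:5])[C:6](=[O:8])[N:9]1C`. N9 carries a methyl group and sits between C10, which carries another methyl group, and the carbonyl carbon C6. Next to C6 stands a second carbonyl carbon, C1, and C1 is joined to C7, which holds the nitro group. C7 and C10 share the ring double bond. The methoxy member, `CO[C:7]1=[C:10](C)[N:9](C)[C:6](=[O:8])[C:1]1=[O:5]`, is the same ring with a methoxy group on C7 and nothing else changed.

The step in question takes carbon monoxide out of the ring: `C[C:10]1=[C:7]([N+](=O)[O-])[C:1](=[O:5])[C:6](=[O:8])[N:9]1C>>C/[C:10]([C:7]([N+](=O)[O-])=[C:1]=[O:5])=[N:9]\C.[C-:6]#[O+:8]`. N9-C6 and C6-C1 break, and C6 leaves with O8 as carbon monoxide. N9-C10 rises to a double bond, C1-C7 rises to a double bond, C6-O8 rises to a triple bond and C7-C10 drops to a single bond. The ring opens to a chain in which an imine is joined to a ketene. The group we changed sits next to the action: C7 is joined to C1, which loses its bond to C6, and C7 itself breaks no bond as drawn.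

The forecaster pictured pi density pushed from N9 through C10 and C7 onto C1 during the loss of C6. The forecaster expected a nitro group on C7 to accept that density and stabilise the emerging ketene. The forecaster argued that a methoxy group on C7 would compete with the migrating double bond. The forecaster expected the nitro group to gain some push-pull stabilisation in the ring too. The forecaster judged that the gain at the transition state would outweigh it. The forecaster concluded that the nitro member would have the lower barrier, and it guessed a size for the gap.

The level is ωB97M-V/def2-TZVP//B3LYP-D3(BJ)/def2-SVP in the gas phase and the energies are given in electronic energy, unless something else is named; a barrier is counted from the minimum at the reactant end of the path. The blind forecast that the nitro member would have the lower barrier holds: the barrier in electronic energy above the minimum at the reactant end of the path at ωB97M-V/def2-TZVP//B3LYP-D3(BJ)/def2-SVP in the gas phase for the nitro member, 44.4 kcal/mol, is lower than that for the methoxy member, 49.2 kcal/mol. On the size of the gap, the blind forecast of 3.0 kcal/mol for the gap by which the nitro member would lie below the other, both barriers taken in electronic energy above the minimum at the reactant end of the path at ωB97M-V/def2-TZVP//B3LYP-D3(BJ)/def2-SVP in the gas phase, came out 1.8 kcal/mol too small, which counts as a hit. For the pair itself, the barrier in electronic energy above the minimum at the reactant end of the path at ωB97M-V/def2-TZVP//B3LYP-D3(BJ)/def2-SVP in the gas phase of the methoxy member lies 4.8 kcal/mol above that of the nitro member. For comparison, the nitro member has a 48.1 kcal/mol barrier in electronic energy above the minimum at the reactant end of the path at B3LYP-D3(BJ)/def2-SVP in the gas phase for the nitro member. The methoxy member has a 52.7 kcal/mol barrier in electronic energy above the minimum at the reactant end of the path at B3LYP-D3(BJ)/def2-SVP in the gas phase for the methoxy member.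

Now the two breaking bonds at the transition state. Charges are IAO charges and bond orders are Wiberg bond orders in the IAO basis, at B3LYP-D3(BJ)/def2-SVP. The transition state is late in both members. The two members are about the same in the share of its change in bond order that N9-C6 has made, the share of its change in bond order that C6-C1 has made and the charge on C6, all at the transition state.

N9 is joined to C7 through C10. On this atom the nitro member shows -0.23 e on N9 at the transition state of the nitro member, and the methoxy member shows -0.25 e on N9 at the transition state of the methoxy member.

Next comes the whole step from ring to open chain. The reaction energy in electronic energy between the minima at the two ends of the path at ωB97M-V/def2-TZVP//B3LYP-D3(BJ)/def2-SVP in the gas phase for the nitro member, 29.5 kcal/mol, is lower than that for the methoxy member, 36.9 kcal/mol.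

C1 is joined directly to C7, and it is the atom that has to give up C6. The charge on C1 at the transition state of the methoxy member, 0.42 e, is more negative than that at the transition state of the nitro member, 0.47 e.

Does the charge on C1 at the transition state go along with the barrier in this pair?

In this pair the lower barrier in electronic energy above the minimum at the reactant end of the path at ωB97M-V/def2-TZVP//B3LYP-D3(BJ)/def2-SVP in the gas phase goes with the more positive charge on C1 at the transition state.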